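The carbon end of `C/[C:2](c1cccc(C#N)c1)=[S+:8]\[O-:5]`, C2, carries a methyl group and a phenyl ring with a cyano group at its meta position, and it is doubly bonded to S8. S8 bears a formal positive charge, and O5, singly bonded to S8, bears the formal negative charge. In `FC(F)(F)[C:7]#[CH:4]` the triple bond joins C7, which bears the trifluoromethyl group, to C4, the terminal carbon with its hydrogen. C2 and O5 are the two atoms that meet the alkyne, and the two alkyne carbons can pair with them in two ways. The names of the two paths say where C7 ends up.

The substituted carbon at carbon path is drawn as `C/[C:2](c1cccc(C#N)c1)=[S+:8]\[O-:5].FC(F)(F)[C:7]#[CH:4]>>C[C@@:2]1(c2cccc(C#N)c2)[S:8][O:5][CH:4]=[C:7]1C(F)(F)F`. Its new bonds are C2-C7 and O5-C4. The substituted carbon at oxygen path is drawn as `C/[C:2](c1cccc(C#N)c1)=[S+:8]\[O-:5].FC(F)(F)[C:7]#[CH:4]>>C[C@@:2]1(c2cccc(C#N)c2)[S:8][O:5][C:7](C(F)(F)F)=[CH:4]1`. Its new bonds are C2-C4 and O5-C7. On either path C2-S8 drops to a single bond, and the triple bond of the alkyne becomes a double bond. Each product is a ring of five atoms: C2, S8, O5, C4 and C7.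

From the structures one would expect the trifluoromethyl group to polarize the alkyne. The forecaster reasoned that O5 would act as the nucleophilic end and C2 as the electrophilic end. It expected an uneven transition state with bond formation to C2 leading the way. The forecaster thought that charge developing on the alkyne would be better placed on C7 than on C4, and that the trifluoromethyl group would help only there. The forecaster reasoned that this would favour C2-C4 forming ahead of O5-C7. The forecaster argued that the trifluoromethyl group would meet the methyl and aryl groups at C2 on the substituted carbon at carbon path, and that on the other path it would sit unhindered beside the slim oxygen. The forecaster expected that the substituted carbon at oxygen path would have the lower barrier, and it guessed a value for the gap between the two.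

Unless something else is named, an energy here is an electronic energy at ωB97M-V/def2-TZVP on geometries from B3LYP-D3(BJ)/def2-SVP in the gas phase, and a barrier is counted from the separated molecules. On the ordering of the two barriers, the blind forecast that the substituted carbon at oxygen path would have the lower barrier does not hold: the barrier in electronic energy above the separated molecules at ωB97M-V/def2-TZVP//B3LYP-D3(BJ)/def2-SVP in the gas phase on the substituted carbon at carbon path, 17.4 kcal/mol, is lower than that on the substituted carbon at oxygen path, 19.7 kcal/mol. The blind forecast of 2.0 kcal/mol for the gap by which the substituted carbon at oxygen path would lie below the other, both barriers taken in electronic energy above the separated molecules at ωB97M-V/def2-TZVP//B3LYP-D3(BJ)/def2-SVP in the gas phase, came out 4.3 kcal/mol too large.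

The structures of the two saddle points come next. In both, the reacting atoms form a ring of five atoms. The optimised structure on the one side has lengths of 2.39 Å for C2-C7 and 2.00 Å for O5-C4 at the transition state of the substituted carbon at carbon path. Its counterpart has lengths of 2.25 Å for C2-C4 and 2.09 Å for O5-C7 at the transition state of the substituted carbon at oxygen path. By these lengths, the guess that bond formation to C2 would lead is not borne out: O5-C4 is well ahead of C2-C7, and C2-C4 shows no clear lead over O5-C7. For the description of these structures, by bond order is meant the Wiberg bond order in the IAO basis, by charge the IAO charge, at B3LYP-D3(BJ)/def2-SVP. As for their place along the path, the transition state is early in both paths.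

Setting the two paths side by side, the substituted carbon at carbon path is favoured over the substituted carbon at oxygen path, of the paths computed, and the barrier in electronic energy above the separated molecules at ωB97M-V/def2-TZVP//B3LYP-D3(BJ)/def2-SVP in the gas phase of the substituted carbon at oxygen path lies 2.3 kcal/mol above that of the substituted carbon at carbon path.

What separates the two saddle points? At the atoms of the sulfur-oxygen partner, the two paths are about the same in the charge on C2 and the charge on O5, all at the transition state. The alkyne carbons are where the charges can be compared next. One path has a charge of -0.18 e on C7 at the transition state of the substituted carbon at carbon path and a charge of -0.06 e on C4. The other path has a charge of -0.21 e on C4 at the transition state of the substituted carbon at oxygen path and a charge of -0.02 e on C7.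

Turning from the saddle points to the two ring products, the reaction energy in electronic energy between the separate, relaxed molecules of the two sides at ωB97M-V/def2-TZVP//B3LYP-D3(BJ)/def2-SVP in the gas phase on the substituted carbon at oxygen path, -52.2 kcal/mol, is higher than that on the substituted carbon at carbon path, -54.9 kcal/mol. One further comparison concerns the barriers themselves: the barrier in electronic energy above the separated molecules at B3LYP-D3(BJ)/def2-SVP in the gas phase on the substituted carbon at carbon path, 6.8 kcal/mol, is lower than that on the substituted carbon at oxygen path, 10.8 kcal/mol.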